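The reactant `F[B:1](F)[CH2:5]/[CH:3]=[CH:6]/Cc1ccccc1` carries B1 with its two fluorine atoms on C5, a methylene carbon next to the C3-C6 double bond, and C6 bears the benzyl group. The product `F[B:1](F)[C@H:6](Cc1ccccc1)[CH:3]=[CH2:5]` has B1 on C6, which keeps the benzyl group, and C5 is now a terminal methylene. Reading across the two drawings, B1-C6 forms and B1-C5 breaks. C5-C3 rises to a double bond, and C3-C6 drops to a single bond. As drawn, from left to right, this step is a 1,3-borotropic shift of an allylboron compound.

From these structures alone, what height of barrier and what balance of energy might one anticipate? The forecaster reasoned that the empty orbital on B1 would interact with the alkene pi system. It pictured B1 partly bonded to both C5 and C6 at the transition state. The forecaster thought that this empty orbital would make the shift much easier than a carbon migration. It reasoned that the fluorines would donate lone-pair density into that orbital and dampen its Lewis acidity. The forecaster expected a barrier higher than a simple alkylborane would show. For the energy balance, the forecaster reasoned that each alkyl group on an alkene should stabilise the pi bond. The reactant's internal alkene should therefore be favoured over the product's terminal one. It also expected a boron bond to a primary carbon to be slightly stronger than one to a secondary carbon. The forecaster judged that the benzyl group should exert little electronic influence. It concluded that the product should be somewhat less stable than the reactant and that the step should be uphill.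

What does the calculation give for the height of the barrier? Energies are given in electronic energy at ωB97M-V/def2-TZVP//B3LYP-D3(BJ)/def2-SVP in the gas phase, unless something else is named, and a barrier is counted from the reactant at its lowest located minimum. The saddle point then stands at a barrier in electronic energy above the reactant at its lowest located minimum at ωB97M-V/def2-TZVP//B3LYP-D3(BJ)/def2-SVP in the gas phase that comes to 32.3 kcal/mol. The blind forecast of 22.0 kcal/mol for the barrier in electronic energy above the reactant at its lowest located minimum at ωB97M-V/def2-TZVP//B3LYP-D3(BJ)/def2-SVP in the gas phase lies 10.3 kcal/mol under the calculated value.

The path offers another starting point of its own, and that count yields a barrier in electronic energy above the minimum at the reactant end of the path at ωB97M-V/def2-TZVP//B3LYP-D3(BJ)/def2-SVP in the gas phase that comes to 31.7 kcal/mol.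

Next comes the level of theory: on the geometries optimised at B3LYP-D3(BJ)/def2-SVP, the saddle point's and those of the minima on both sides, the barrier in electronic energy above the reactant at its lowest located minimum in the gas phase comes to 32.7 kcal/mol at B3LYP-D3(BJ)/def2-SVP, 29.7 kcal/mol at M06-2X/6-31G(d), 32.9 kcal/mol at ωB97X-D/def2-TZVP and 32.3 kcal/mol at ωB97M-V/def2-TZVP. Set against the level of the geometries, going from B3LYP-D3(BJ)/def2-SVP to M06-2X/6-31G(d)//B3LYP-D3(BJ)/def2-SVP, in electronic energy in the gas phase, lowers the barrier, counted from the reactant at its lowest located minimum, by 3.0 kcal/mol. In the second comparison, going from B3LYP-D3(BJ)/def2-SVP to ωB97X-D/def2-TZVP//B3LYP-D3(BJ)/def2-SVP, in electronic energy in the gas phase, moves the barrier, counted from the reactant at its lowest located minimum, by 0.2 kcal/mol, which counts as about the same.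

Three continuum treatments remain. In the first, going from the gas phase to a conductor-like polarizable continuum model of acetonitrile at B3LYP-D3(BJ)/def2-SVP, in electronic energy, lowers the barrier, counted from the reactant at its lowest located minimum, by 2.5 kcal/mol. In the second, going from the gas phase to the SMD (solvation model based on density) continuum model of acetonitrile at B3LYP-D3(BJ)/def2-SVP, in electronic energy, lowers the barrier, counted from the reactant at its lowest located minimum, by 2.4 kcal/mol. In the third, going from the gas phase to a conductor-like polarizable continuum model of toluene at B3LYP-D3(BJ)/def2-SVP, in electronic energy, lowers the barrier, counted from the reactant at its lowest located minimum, by 1.4 kcal/mol.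

The step ends with a 2.9 kcal/mol reaction energy in electronic energy between the minima at the two ends of the path at ωB97M-V/def2-TZVP//B3LYP-D3(BJ)/def2-SVP in the gas phase. The geometry's level gives a 2.8 kcal/mol reaction energy in electronic energy between the minima at the two ends of the path at B3LYP-D3(BJ)/def2-SVP in the gas phase. The two sides show a 2.4 kcal/mol reaction energy in electronic energy between the separate, relaxed molecules of the two sides at ωB97M-V/def2-TZVP//B3LYP-D3(BJ)/def2-SVP in the gas phase. The blind forecast of 3.0 kcal/mol for the reaction energy in electronic energy between the separate, relaxed molecules of the two sides at ωB97M-V/def2-TZVP//B3LYP-D3(BJ)/def2-SVP in the gas phase lies 0.6 kcal/mol over the calculated value and counts as a hit.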